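The step as drawn is `c1cc2nc(sc2cc1OC)C1SC[C@H]([C:6]([O-:4])=O)N=1.[CH3:9][Cl:2]>>S1C[C@@H](N=C1c1nc2ccc(cc2s1)OC)[C:6](=O)[O:4][CH3:9].[Cl-:2]`. In the substrate, O4 bears the formal negative charge and is bonded to C6, which also carries a doubly bonded oxygen. C6 itself sits on a ring carbon that is bonded to the ring nitrogen. That ring has five atoms, with one nitrogen and one sulfur among them. The methoxy group stands on the fused ring system at the other end of the molecule. In the chloromethane, C9 is a methyl carbon bonded to Cl2. In the product, O4-C9 is a new bond, C9-Cl2 is lost, and Cl2 is a chloride ion. The change drawn is an SN2 attack on an alkyl halide by a carboxylate.

How high is the saddle point of this step, and what happens to that figure when the kind of energy or the zero of the count changes?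

Now the height itself: the zero is the isolated molecules, with gas-phase electronic energy, except where stated. OrbMol v2 (a neural network potential) provided energies and coordinates. This step has a barrier that comes to 7.0 kcal/mol above the isolated molecules, in electronic energy. The barrier comes from a single initial conformer.

What does the same saddle point give once the vibrations enter? The treatment of low modes after Grimme places the entropy of each vibration between that of a harmonic oscillator and that of a free rotor, closer to the rotor the softer the vibration, while zero-point energy and enthalpy stay harmonic. On the scale of free energy (Grimme's treatment of low modes, 298 K, 1 atm), the barrier from the isolated molecules lies 12.2 kcal/mol above its value in electronic energy. The step then has a barrier that comes to 19.2 kcal/mol above the separate molecules, in free energy.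

Where does the count begin? The two partners offer two candidates: each molecule on its own, or both held in one minimum. The second gives the step a barrier that comes to 18.1 kcal/mol above the partners' complex, in electronic energy. The electronic barrier is 11.1 kcal/mol higher from the complex of the two partners than from the separate molecules. For the free energy, this step has a barrier that comes to 19.4 kcal/mol above the two partners' complex, in free energy. The potential was fitted to ωB97M-V with def2-TZVPD.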